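What changes, atom by atom, when this ring takes up the alkyne?

Start with the drawing: `COC(=O)[c:8]1[n:4][n:9][cH:1][n:6][n:5]1.C[C:11]#[CH:7]>>COC(=O)[C@@:8]12[N:4]=[N:9][C@@H:1]([N:6]=[N:5]1)[C:11](C)=[CH:7]2`. As drawn, from left to right, this step is a Diels-Alder reaction of an azine with an alkyne.

Look first at what sits on the atoms that meet. C8 carries a methyl ester group and C1 carries a hydrogen; these are the two carbons of the ring in `COC(=O)c1nncnn1`, a six-membered ring with four nitrogens, and three ring bonds separate them on either side. The partner, `[CH:7]#[C:11]C`, is propyne: C11 carries a methyl group, C7 carries a hydrogen, and a triple bond joins these two carbons.

The right side has one molecule, `COC(=O)[C@:8]12[CH:7]=[C:11](C)[C@H:1]([N:6]=[N:5]1)[N:9]=[N:4]2`, a bicyclic cage. C8 and C1 are its bridgeheads, linked by three bridges of two atoms each: N4 and N9, N5 and N6, C7 and C11.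

Two bonds are new. C8-C7 forms, joining the ester-bearing ring carbon to the hydrogen-bearing alkyne carbon. C1-C11 forms, joining the hydrogen-bearing ring carbon to the methyl-bearing alkyne carbon. No bond is lost outright. In the ring, C8-N4, C8-N5, N6-C1 and N9-C1 each drop to a single bond, while N4-N9 and N5-N6 each rise to a double bond. C7-C11, triple on the left, is a double bond on the right.

The class is one in which two molecules become one; the two reaction energies told here are taken between the separate, relaxed molecules of the two sides, as the product side's energy less the reactant side's; the level is B3LYP-D3(BJ)/def2-SVP in the gas phase, for geometries and harmonic frequencies too; each species counts as an ideal gas at 1 atm, 298.15 K; what is called the entropy term is minus the temperature times the change of entropy: plus where entropy is lost, minus where it is gained. For this step the calculation gives a reaction energy of -43.9 kcal/mol in electronic energy and of -27.2 kcal/mol in free energy: its correction is +16.7 kcal/mol. By itself the entropy term is +14.5 kcal/mol: of two molecules' translation and rotation only one molecule's is left in the product; the rest of the correction, +2.2 kcal/mol, is zero-point energy and thermal enthalpy. Class aside, over 30,148 computed steps in which two molecules become one, none larger than 28 non-hydrogen atoms, the median correction is +18.1 kcal/mol, four in five from +16.0 kcal/mol to +19.8 kcal/mol; for a step whose class is not counted, that gives the rule by the count of molecules: electronic reaction energy plus 18.1 kcal/mol, margin 2.1 kcal/mol. That margin comes from the classes counted, most of them cycloadditions, and does not hold for every class: many steps that join two molecules add only about 15 kcal/mol. Counting this class alone, 182 steps give a median correction of +17.7 kcal/mol, four in five between +15.7 kcal/mol and +19.3 kcal/mol; this step's own correction lies inside that range. Knowing the class sharpens the estimate: add 17.7 kcal/mol to the electronic reaction energy of a further step to reach the one in free energy, margin 2.0 kcal/mol (how far that range reaches from its median: at least four in five of the counted steps stay within that margin); neither margin says how accurate a reaction energy is at this level: each measures the spread of the correction. Worked on this step, the rule by the count of molecules gives -25.8 kcal/mol; the calculation has -27.2 kcal/mol; the two lie 1.4 kcal/mol apart, inside the count's margin of 2.1 kcal/mol. With the class known, -43.9 kcal/mol plus 17.7 kcal/mol comes to -26.2 kcal/mol, which leaves 1.0 kcal/mol to the computed -27.2 kcal/mol, inside the class's margin of 2.0 kcal/mol; of the two the class's rule lands nearer.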